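Which bonds are made and broken in the step `CN(C)[C:8](=[CH2:7])[O:4][CH2:5]/[CH:1]=[CH:6]/OC(F)(F)F>>CN(C)[C:8]([CH2:7][C@H:6](OC(F)(F)F)[CH:1]=[CH2:5])=[O:4]`, what sits at the reacting atoms, and how high is the barrier in the calculation?

The bond to be made is C7-C6, and the bond to be broken is O4-C5. The step drawn here, read from left to right, is a Claisen-type [3,3]-sigmatropic rearrangement of an allyl vinyl or allyl aryl ether, sulfide or amine.

The reactant is an open chain with no ring, and the six reacting atoms lie along it in the order C7, C8, O4, C5, C1, C6. C7 is a terminal methylene carbon joined by a double bond to C8. C8 bears no hydrogen: it carries the dimethylamino group and the oxygen O4. O4 links C8 to the methylene carbon C5, and C5 is joined by a single bond to C1. C1 and C6 share a double bond, drawn trans, and each of them bears one hydrogen. C6 also carries the trifluoromethoxy group through its oxygen. The new bond C7-C6 therefore joins the two ends of the six-atom stretch. Four other bonds change in order. C8-O4 rises to a double bond, and C5-C1 rises to a double bond. C7-C8 drops to a single bond, and C1-C6 drops to a single bond. At the saddle point the reacting atoms form a ring of six atoms, a chair.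

The product is again an open chain. New in it are a dimethylamide group, with O4 as the carbonyl oxygen on C8, and a terminal vinyl group made of C1 and C5. C7 is now a methylene carbon between C8 and C6. C6 is a stereocentre, drawn with one defined configuration, and bears hydrogen, the trifluoromethoxy group, the vinyl group and C7.

Electronic energies in the gas phase, barriers from the reactant at its lowest located minimum; both levels on geometries from B3LYP-D3(BJ)/def2-SVP. The barrier of this step: 19.8 kcal/mol at B3LYP-D3(BJ)/def2-SVP; 26.0 kcal/mol at ωB97M-V/def2-TZVP; the move, +6.2 kcal/mol. That move has a median of +6.1 kcal/mol in its class (2,091 steps computed alike) and runs from +4.8 kcal/mol to +7.6 kcal/mol in eight of ten: this step lies inside that span. In eight of ten or more of these steps the class's median, added to the barrier at B3LYP-D3(BJ)/def2-SVP, gave the barrier at ωB97M-V/def2-TZVP to within 1.5 kcal/mol: on a next step of the class computed alike allow for that much. On this step itself 19.8 kcal/mol with the median added gives 25.9 kcal/mol, 0.1 kcal/mol from the 26.0 kcal/mol at ωB97M-V/def2-TZVP: within that allowance.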